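Which groups sit on or next to the reacting atoms? The reaction as drawn answers that: `COC(=O)[N-:5][N+:6](C)=[CH2:1].[CH2:2]=[CH2:4]>>COC(=O)[N:5]1[N:6](C)[CH2:1][CH2:2][CH2:4]1`.

The step drawn here, read from left to right, is a 1,3-dipolar cycloaddition of an azomethine imine to an alkene.

What does the first molecule carry along its reacting chain? That chain runs N5, N6, C1. C1 is a methylene end, doubly bonded to N6 and bearing two hydrogens. N6, the middle atom, carries a methyl group and the formal positive charge. N5, at the other end of the chain, carries the formal negative charge and a methoxycarbonyl group, attached through its carbonyl carbon. The ester group therefore sits directly on one reacting end, and the methyl group sits next to both ends.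

What does the second molecule carry? It is ethene, with C2 doubly bonded to C4. Each of these carbons bears two hydrogens, and neither bears any substituent.

Which bonds change? Two bonds form, and each joins one molecule to the other. C1-C2 forms between the methylene end and one ethene carbon. N5-C4 forms between the ester-bearing nitrogen and the other ethene carbon. C1-N6 drops to a single bond. C2-C4 drops to a single bond. The bond between the two nitrogens stands as a single bond on both sides of the drawing, and no bond breaks.

What is new in the product? The two new bonds close a five-membered ring, in which the two nitrogens are neighbours and three methylene groups complete the circuit. N5 bears the ester group, N6 bears the methyl group, and both nitrogens are now neutral.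

On geometries from B3LYP-D3(BJ)/def2-SVP throughout: electronic energies in the gas phase, with barriers from the complex of the two partners. The two molecules first bind to a complex that lies 5.6 kcal/mol below them at B3LYP-D3(BJ)/def2-SVP; from the separated molecules the saddle point stands at 0.5 kcal/mol: the barriers here count from the complex, where the climb starts. One caution: in a basis of this size each partner borrows the other's basis functions once the two are close, which lowers the complex and the transition state by a few kcal/mol against the separated molecules (basis-set superposition).

6.1 kcal/mol at B3LYP-D3(BJ)/def2-SVP, 8.3 kcal/mol at B3LYP-D3(BJ)/def2-TZVP: this step's barrier moves by +2.2 kcal/mol between the two. In its class, 133 steps computed alike, the same change comes to +2.3 kcal/mol in the median and to between +1.6 kcal/mol and +2.9 kcal/mol in eight of ten: this step lies inside that span. For a next step of this class computed alike: add the class's median to the barrier at B3LYP-D3(BJ)/def2-SVP and allow for 0.7 kcal/mol: in eight of ten or more of these steps the sum lay that near the barrier at B3LYP-D3(BJ)/def2-TZVP. On this step itself 6.1 kcal/mol with the median added gives 8.4 kcal/mol, 0.1 kcal/mol from the 8.3 kcal/mol at B3LYP-D3(BJ)/def2-TZVP: within that allowance; taken as it is, the barrier at B3LYP-D3(BJ)/def2-SVP misses that at B3LYP-D3(BJ)/def2-TZVP by 2.2 kcal/mol; this step is one of the 133 steps counted.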